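What did the forecaster have to go on? The forecaster saw the structures, the bonds that change, the level and the medium, and it saw no number of the calculation.

The step as drawn is `N#C[C:5]1=[CH:4]CC[CH:8]=[CH:3]1.CN(C)C(=O)[C:2]#[CH:7]>>CN(C)C(=O)[C:2]1=[CH:7][C@H:8]2CC[C@@H:4]1[C:5](C#N)=[CH:3]2`. As drawn, from left to right, this step is a Diels-Alder reaction with an alkyne as the dienophile. Turning an acyl group about its bond to the alkyne carbon can give more than one saddle point, and this record holds one, so its barrier is not shown to be the lowest; a check of eight reactions of amide, aldehyde, trifluoromethyl ketone and diester alkynes (b3lyp-d3bj with def2-svp, up to five starts each) found two to four, the two lowest about the same in height on six, close on two. Partner A is `N#C[C:5]1=[CH:4]CC[CH:8]=[CH:3]1`, which bears C3, C4, C5 and C8, and partner B is `[CH:7]#[C:2]C(=O)N(C)C`, which bears C2 and C7.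

What can be read off the drawing? The six-membered ring of partner A holds a double bond between C4 and C5 and another between C3 and C8, and a single bond joins C5 to C3. C5 carries the cyano group. In partner B, C2 and C7 share a triple bond, and C2 carries the dimethylamide group. Two bonds form, C4-C2 and C8-C7. C5-C3 rises to a double bond, C4-C5 drops to a single bond, C3-C8 drops to a single bond, and the triple bond C2-C7 becomes a double bond.

How high should the barrier be? The forecaster reasoned that each partner carried an acceptor group. It concluded that the polarization between the partners should be weak and would do little to lower the barrier. The forecaster thought an alkyne would overlap less well than an alkene, and it reasoned that building the bicyclic product should cost energy.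

Where should the two new bonds stand? The forecaster reasoned that C7 would be the more electrophilic alkyne carbon and C8 the more nucleophilic end of the diene. It thought C4-C2 would join the two electron-poorer carbons, but it was mistaken about C2, since the amide makes C7 the electron-poorer end of the alkyne. It expected C8-C7 to be the shorter of the two at the transition state, and it expected C4-C2 to be the longer.

And what would the transition state look like? The forecaster judged that its expected barrier and a moderate reaction energy should place the saddle point central between reactants and product.

Any energy needs a frame. The setting, unless another is named: electronic energy, ωB97M-V/def2-TZVP//B3LYP-D3(BJ)/def2-SVP, the gas phase, with a barrier measured from the separated molecules.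

Does the path pause anywhere? The path runs in one stage.

What does it take to reach the saddle point? Two things have to be known: what the partners pay to deform, and what they get back from each other. The electronic distortion energy of partner A at B3LYP-D3(BJ)/def2-SVP in the gas phase, 17.2 kcal/mol, is larger than that of partner B, 9.7 kcal/mol. Against this stands an electronic interaction energy of -17.8 kcal/mol between the two distorted partners at the transition state at B3LYP-D3(BJ)/def2-SVP in the gas phase. The 17.2 kcal/mol of electronic energy to distort partner A, the 9.7 kcal/mol of electronic energy to distort partner B and the electronic interaction energy of -17.8 kcal/mol between them add up to the barrier of 9.1 kcal/mol in electronic energy above the separated molecules at B3LYP-D3(BJ)/def2-SVP in the gas phase.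

What is the barrier in the setting given above? The calculation arrives at a 15.6 kcal/mol barrier at ωB97M-V/def2-TZVP//B3LYP-D3(BJ)/def2-SVP in the gas phase, in electronic energy, above the separated molecules. The blind forecast of 25.0 kcal/mol for the barrier in electronic energy above the separated molecules at ωB97M-V/def2-TZVP//B3LYP-D3(BJ)/def2-SVP in the gas phase was 9.4 kcal/mol too high. The step as a whole comes with a -54.7 kcal/mol reaction energy at ωB97M-V/def2-TZVP//B3LYP-D3(BJ)/def2-SVP in the gas phase, in electronic energy, between the separate, relaxed molecules of the two sides.

Now the geometry: how long are the new bonds at the saddle point? The optimised structure has C4-C2 measuring 2.35 Å at the transition state. The forecast of 2.35 Å for C4-C2 was exactly right, which counts as a hit. The other new bond shows C8-C7 measuring 2.19 Å. The forecast of 2.15 Å for C8-C7 was 0.04 Å too short, which counts as a hit. The yardstick for these two lengths lies at the other end of the path, with C4-C2 measuring 1.52 Å at the product end of the path and C8-C7 measuring 1.52 Å.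

A length is one measure, and a second one is needed. Charges are IAO charges and bond orders are Wiberg bond orders in the IAO basis, at B3LYP-D3(BJ)/def2-SVP. What has happened to the old bonds at the saddle point? The computed structure shows a C5-C3 bond order of 1.26 at the transition state, a C4-C5 bond order of 1.46 and a C3-C8 bond order of 1.51. Beside them stands a C2-C7 bond order of 2.46.

Which pairing of frontier orbitals lies closer? The gap from the HOMO of partner B to the LUMO of partner A at B3LYP-D3(BJ)/def2-SVP, 5.0 eV, is smaller than the gap from the HOMO of partner A to the LUMO of partner B at B3LYP-D3(BJ)/def2-SVP, 5.7 eV. And how much charge has crossed between the partners? Partner A has given up 0.07 e of charge at the transition state, and partner B has taken up 0.07 e of charge at the transition state.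

One question remains: how far have the new bonds come? C4-C2 stands at 25% of its change in bond order at the transition state, and C8-C7 stands at 33% of its change in bond order. On average the two forming bonds stand at 29% of their change in bond order. The two bonds also have a joint measure, a synchronicity of 0.87 at the transition state. The blind forecast that the transition state would be central does not hold: the saddle point is early.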